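Bonds first, on the cobalt hydride that holds a terminal alkene side-on: `[CoH:4]<-1(<-[CH2:5]=[CH:6]1CNc1[nH]nc(N)c1C(Nc1ccc(cc1)OCC)=O)(<-[C-:1]#[O+])(<-[P:2](C)(C)C)<-[C-]#[O+]>>[Co:4]([CH2:5][CH2:6]CNc1[nH]nc(c1C(Nc1ccc(cc1)OCC)=O)N)(<-[C-:1]#[O+])(<-[C-]#[O+])<-[P:2](C)(C)C`. C6-H4 forms, and Co4-H4 and Co4-C6 pass into an agostic contact. What happens here is a hydride shift from cobalt to the inner carbon of a bound alkene. Arrows in the drawing mark atoms through which ligands lend electrons to the metal, and arrows from neighbouring carbons stand for one side-on hold. The ligands of Co4 at the start include trimethylphosphine and two carbon monoxide ligands. We add the hydride H4 and the alkene of C5 and C6 to that set, and we note that C6 carries the chain ending in an aminopyrazole with an ethoxyphenyl amide. The alkene starts turned across the bond from Co4 to H4 and must line up on the way. On Co4, P2 starts beside H4, and at the end it still stands beside H4. At the end H4 and C6 are held by Co4 in an agostic contact that is not drawn. The origin of energies and coordinates is OrbMol v2, which is a neural network potential; OrbMol v2 aims to copy ωB97M-V/def2-TZVPD, and a small network taught at that level on like steps corrected energies and geometries alike. One arrangement of the ligands was computed, and no other reactive group of the molecule was examined. All three points were computed with paired spins, as a singlet.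

The forecaster saw the drawing, the kind of step, the method and a note on the starting form, but no number. The forecaster read the start as a saturated cobalt hydride, with H4 beside a strongly donating phosphine. It reasoned that the alkene had to turn about its axis to the metal first, giving up some back-donation, and that the barrier combined this rotation with the migration itself. It judged that the carbonyls, by withdrawing electron density, let the metal accept a change in coordination, while the phosphine made the hydride richer and more mobile but made the rotation a little dearer. Taking hydride migration on cobalt as facile, it expected a modest barrier. It weighed the new carbon-hydrogen and metal-carbon sigma bonds against the lost alkene hold and the open site of an electron-poor linear alkyl, and it counted on a weak agostic contact or a touch from the pendant amine to recover some energy, which left the step mildly downhill. For the saddle point it pictured a tight arrangement with H4 still mainly on the metal, Co4-H4 stretched only a little and C6-H4 far from its final length, an early transfer.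

Counting starts at the starting minimum, in gas-phase electronic energy. We find a 12.4 kcal/mol barrier. The barrier rests on one starting conformer. The guess for the barrier, 11.0 kcal/mol, came out 1.4 kcal/mol too low. Counted from the start, the final form is 3.2 kcal/mol higher. The forecast of -4.0 kcal/mol for the end minus the start lay 7.2 kcal/mol too low. Zero-point energy is left out of the electronic energies, while a hydrogen moves in this step.

Now we follow the hydrogen across the board. C6-H4 is 1.65 Å in the transition structure and 1.17 Å in the second minimum. The forecast of 1.70 Å for C6-H4 at the saddle point came out 0.05 Å too long. At the saddle point Co4-H4 measures 1.49 Å; it is 1.47 Å in the first minimum and 1.74 Å in the second minimum. The guess of 1.53 Å for Co4-H4 at the saddle point lay 0.04 Å too long. At the transition state Co4-C6 comes to 2.11 Å; it is 2.04 Å in the first minimum and 2.21 Å in the second minimum, and the angle Co4-H4-C6 measures 84° in the transition state. Then we turn to the carbons of the alkene and to the ligands that stay on the metal. C6-C5 is 1.40 Å in the first minimum, 1.40 Å in the transition structure and 1.50 Å in the second minimum. Co4-C5 moves from 2.07 Å at the transition state to 1.95 Å in the second minimum. Co4-P2 is 2.16 Å in the first minimum, 2.20 Å at the saddle point and 2.22 Å in the second minimum. Co4-C1 runs from 1.81 Å in the first minimum to 1.76 Å at the transition state and to 1.75 Å in the second minimum. Which carbon ends on cobalt was set by the drawing and not found by the calculation.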